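The problem as it is set concerns a single intramolecular step, `CC[C:4](=[O:8])[CH:6](O)[OH:9]>>CC[CH:4]([OH:8])[C:6](O)=[O:9]`, in which two hydrogens change their partners within one molecule. How high is the barrier, and which of O8-H9 and C4-H6 is further along at the transition state? The convention of the answer is this: barriers are counted from the reactant as the data set optimised it on its own; unless something else is named they are given in electronic energy, in the gas phase, at B3LYP-D3/TZVP. The energies are the RGD1 data set's own, at B3LYP-D3/TZVP; the set assigned the saddle point to this reaction with a trained classifier and reports no path followed from it at a DFT level; bond orders and charges are ours, at B3LYP-D3(BJ)/def2-SVP on the data set's geometries.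

The solution begins with the drawn structures. In the reactant `CC[C:4](=[O:8])[CH:6](O)[OH:9]`, the carbonyl carbon C4 is bonded to C6, and C6 bears H6 and two hydroxyl groups, one of which is O9 with H9. In the product `CC[CH:4]([OH:8])[C:6](=[O:9])O`, the former H6 stands on C4 and the former H9 on O8, while C6 belongs to a carboxylic acid group. Four bonds to hydrogen are therefore at stake. C4-H6 forms and C6-H6 breaks. O8-H9 forms and O9-H9 breaks. Alongside these, C6-O9 rises to a double bond and C4-O8 drops to a single bond. The six reacting atoms make up a ring at the saddle point.

What remains to be decided is the height of the barrier and the state of each hydrogen at the saddle point. The forecaster pictured H6 as a hydride going to the carbonyl carbon and H9 as a proton going from oxygen to oxygen. It reasoned that a small cyclic arrangement with nothing to relay the proton should be costly. The forecaster argued that the pull of the carbonyl carbon and the push of the second hydroxyl group on C6 would reduce that cost. The forecaster held that the ethyl group on C4 would count slightly against the hydride transfer.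

For the height, the calculation gives a 42.4 kcal/mol barrier in electronic energy at B3LYP-D3/TZVP in the gas phase (above the reactant as the data set optimised it on its own). Set against the estimate, the blind forecast of 33.0 kcal/mol for the barrier in electronic energy at B3LYP-D3/TZVP in the gas phase (above the reactant as the data set optimised it on its own) came out 9.4 kcal/mol too low. Between the two sides the calculation gives a reaction energy of -8.8 kcal/mol in electronic energy at B3LYP-D3/TZVP in the gas phase (between the molecules of the two sides, each as the data set optimised it on its own). The back reaction accordingly meets a 51.2 kcal/mol reverse barrier in electronic energy at B3LYP-D3/TZVP in the gas phase (above the product as the data set optimised it on its own).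

The proton comes next. The forecaster thought that the transfer between the two oxygens should be the easier of the two. It reasoned that charge building on O8 would be best held by a proton already close. The forecaster expected H9 to stand between the oxygens, with O9-H9 stretched and O8-H9 the closer contact of the two.

The geometry of the saddle point shows an O8-H9 distance of 1.02 Å at the transition state and an O9-H9 distance of 1.75 Å. On the forming bond, the forecast of 1.18 Å for O8-H9 came out 0.16 Å too long. On the breaking bond, the forecast of 1.27 Å for O9-H9 came out 0.48 Å too short. For H6 the same geometry has a C4-H6 distance of 1.67 Å and a C6-H6 distance of 1.26 Å.

Distances alone do not rank bonds of different kinds, and bond orders are the measure used here: bond orders are Wiberg bond orders in the IAO basis and charges are IAO charges, at B3LYP-D3(BJ)/def2-SVP on the data set's geometries. For the proton, O8-H9 stands at 83% of its change in bond order at the transition state, and O9-H9 stands at 87% of its change in bond order. For the bond that H6 makes to its new carbon, C4-H6 stands at 27% of its change in bond order. The question posed at the head of the problem receives a definite reply in the calculation: at the transition state, O8-H9 is further along than C4-H6. The charges at this geometry show H9 with a charge of 0.36 e at the transition state and H6 with a charge of 0.09 e. What is shown is one picture at the saddle point and nothing on events between the pictures.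

In short: a barrier of 42.4 kcal/mol in electronic energy at B3LYP-D3/TZVP in the gas phase (above the reactant as the data set optimised it on its own); O8-H9 further along than C4-H6 at the transition state.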